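`COc1cccc[c:1]1-[c:3]1[n:2][o:9][c:6](=O)[o:7]1`

A benzene ring stands on C3 of the heterocycle in `COc1cccc[c:1]1-[c:3]1[n:2][o:9][c:6](=O)[o:7]1`, attached through its ring carbon C1, and the ring carbon next to C1 carries a methoxy group. The reaction as drawn is `COc1cccc[c:1]1-[c:3]1[n:2][o:9][c:6](=O)[o:7]1>>COc1cccc[c:1]1[N:2]=[C:3]=[O:7].O=[C:6]=[O:9]`. The step drawn here, read from left to right, is a loss of carbon dioxide from a dioxazolone to an isocyanate (the Lossen type). The five-membered ring of the reactant runs from C3 through N2, O9, C6 and O7 and back to C3. C3 bears the benzene ring, is double-bonded to N2 and single-bonded to O7. N2 has no substituent beyond its two ring neighbours, C3 and O9. C6 sits between the two ring oxygens, O9 and O7, and also carries a carbonyl oxygen outside the ring. The methoxy group carries no label, and none of its bonds changes as drawn. Three bonds break: C1-C3, which ties the benzene ring to the heterocycle, and the two ring bonds N2-O9 and C6-O7. Cutting those two ring bonds divides the ring into two fragments, one holding C3, N2 and O7, the other holding C6 and O9. In the isocyanate `COc1cccc[c:1]1[N:2]=[C:3]=[O:7]` the new bond is C1-N2, so the benzene ring now stands on nitrogen, and C3-O7 rises to a double bond, leaving C3 with N2 and O7 as its two neighbours and no carbon substituent. In the carbon dioxide `O=[C:6]=[O:9]`, O9-C6 rises to a double bond, and C6 bears two doubly bonded oxygens. The geometries come from B3LYP-D3(BJ)/def2-SVP; the barriers, electronic energies in the gas phase, count from the reactant at its lowest located minimum. This step's barrier is 39.2 kcal/mol at B3LYP-D3(BJ)/def2-SVP and 35.0 kcal/mol at B3LYP-D3(BJ)/def2-TZVP: it moves by -4.2 kcal/mol. For that change the class's median is -3.9 kcal/mol over 132 steps computed alike; eight of ten lie between -4.5 kcal/mol and -3.1 kcal/mol; this step lies inside that span. A next step of this class computed alike: its barrier at B3LYP-D3(BJ)/def2-SVP plus the class's median, give or take 0.8 kcal/mol, is what to expect at B3LYP-D3(BJ)/def2-TZVP: it held in eight of ten or more of these steps. For this step too the sum came within the allowance: 35.3 kcal/mol, 0.3 kcal/mol from its barrier at B3LYP-D3(BJ)/def2-TZVP. On the same geometries the more reliable ωB97M-V/def2-TZVP gives this step a barrier of 42.3 kcal/mol.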